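`o1[cH:8][cH:6][cH:9][cH:5]1.O=[N+]([O-])/[CH:4]=[CH:7]/C(F)(F)F`

Six atoms carry all the change: C8, C6, C9 and C5 of the furan `o1[cH:8][cH:6][cH:9][cH:5]1`, and C4 and C7 of the alkene `O=[N+]([O-])/[CH:4]=[CH:7]/C(F)(F)F`. At the transition state these reacting atoms form a ring of six atoms. Before trusting any number, it pays to ask what the drawings alone fix.

C8 and C5 are the two ring carbons next to the oxygen of the furan. C4 bears the nitro group, and C7 bears the trifluoromethyl group. C8-C4 forms, and C5-C7 forms. C8-C6 drops to a single bond, and so does C9-C5. C4-C7 drops to a single bond as well. C6-C9 rises to a double bond. The product is a bicycle with an oxygen bridge between C8 and C5.

Where, then, is the fork? The list of bonds is identical on both sides. The two paths differ only in the way the partners meet, and they go by the names exo and endo. The exo path leads to `O=[N+]([O-])[C@H:4]1[C@H:7](C(F)(F)F)[C@@H:5]2[CH:9]=[CH:6][C@H:8]1O2`, the endo path to `O=[N+]([O-])[C@H:4]1[C@H:7](C(F)(F)F)[C@H:5]2[CH:9]=[CH:6][C@@H:8]1O2`. These two products have the same connections and differ in the configuration at the bridgehead carbons relative to C4 and C7.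

Three things have to be known. How far have the bonds come at each saddle point? How high is each barrier from the common zero? Do the two products differ in energy?

A word on the measures comes ahead of the bonds: the bond orders are of Wiberg's kind, in the IAO basis and the charges are IAO charges, at B3LYP-D3(BJ)/def2-SVP. On the position along the path, the transition state is central in both paths. The alkene is unsymmetrical, with a different group on each carbon. Do the two new bonds advance alike? The calculation finds that at the exo transition state, C8-C4 is less advanced than C5-C7. Is there anything else in the electronic make-up of the two saddle points that tells them apart? By the computed bond orders and charges, the two paths are about the same in the mean share of their change in bond order that the two forming bonds have made, the charge on C8, the charge on C5, the charge on C4, the charge on C7 and the synchronicity, all at the transition state.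

Now the energies, and a convention is needed for them: unless something else is named, an energy here is an electronic energy at ωB97M-V/def2-TZVP on geometries from B3LYP-D3(BJ)/def2-SVP in the gas phase, and a barrier is counted from the separated molecules. With both paths starting from the same two molecules, the heights can be set side by side directly, and the barrier in electronic energy above the separated molecules at ωB97M-V/def2-TZVP//B3LYP-D3(BJ)/def2-SVP in the gas phase on the exo path, 12.0 kcal/mol, and that on the endo path, 11.5 kcal/mol, are about the same.

Does the gap depend on how the energy is evaluated? A sceptic asks for the same comparison with the method that produced the geometries. There, the barrier in electronic energy above the separated molecules at B3LYP-D3(BJ)/def2-SVP in the gas phase on the exo path, 8.1 kcal/mol, and that on the endo path, 7.5 kcal/mol, are about the same.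

What about the far side of the saddle points? The products are stereoisomers with identical bonds. For them, the reaction energy in electronic energy between the separate, relaxed molecules of the two sides at ωB97M-V/def2-TZVP//B3LYP-D3(BJ)/def2-SVP in the gas phase on the exo path, -20.0 kcal/mol, and that on the endo path, -20.7 kcal/mol, are about the same.

What remains is the size of the gap between the two barriers and what it permits one to say. As computed, the barrier in electronic energy above the separated molecules at ωB97M-V/def2-TZVP//B3LYP-D3(BJ)/def2-SVP in the gas phase of the endo path and that of the exo path lie 0.5 kcal/mol apart, which counts as about the same. On the verdict itself, the endo path and the exo path lie too close to name a winner.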